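On the four-membered ring of `N#CC[C@H:9]1[CH2:4][O:1][C:5]1=O`, C9 carries one hydrogen and a cyanomethyl group, C4 is a ring methylene with two hydrogens and no further substituent, C5 is the carbonyl carbon of the ring ester, and O1 is the ring oxygen, bonded to C4 and C5. The reaction as drawn is `N#CC[C@H:9]1[CH2:4][O:1][C:5]1=O>>N#CC[CH:9]=[CH2:4].O=[C:5]=[O:1]`. As drawn, from left to right, this step is a loss of carbon dioxide from a beta-lactone ([2+2] cycloreversion to an alkene). The ring runs from C9 through C4, O1 and C5 and closes back on C9. C9 is the one stereocentre of the reactant, and it is also the one ring atom that bears a carbon substituent. The cyano group stands one carbon away from C9, joined to it through a methylene group, and its triple bond is drawn the same on both sides of the arrow. Two ring bonds break, C9-C5 and C4-O1, and these two share no atom, so the ring comes apart into two fragments. One fragment holds C9 and C4, and the other holds O1 and C5. C9-C4 rises to a double bond, and O1-C5 rises to a double bond. The exocyclic oxygen stays on C5, which is now the central carbon of carbon dioxide. The new carbon-carbon double bond of `[CH2:4]=[CH:9]CC#N` has a terminal methylene at C4, while C9 bears one hydrogen and the cyanomethyl group and is no longer a stereocentre. No hydrogen changes its atom, and one molecule gives two. Gas phase, electronic energies, barriers from the reactant at its lowest located minimum; the geometries come from B3LYP-D3(BJ)/def2-SVP. -2.7 kcal/mol: by so much this step's barrier moves from B3LYP-D3(BJ)/def2-SVP, 40.3 kcal/mol, to B3LYP-D3(BJ)/def2-TZVP, 37.6 kcal/mol. For that change the class's median is -3.1 kcal/mol over 167 steps computed alike; eight of ten lie between -3.9 kcal/mol and -2.3 kcal/mol; this step lies inside that span. In eight of ten or more of these steps the class's median, added to the barrier at B3LYP-D3(BJ)/def2-SVP, gave the barrier at B3LYP-D3(BJ)/def2-TZVP to within 0.8 kcal/mol: on a next step of the class computed alike allow for that much. On this step itself 40.3 kcal/mol with the median added gives 37.2 kcal/mol, 0.4 kcal/mol from the 37.6 kcal/mol at B3LYP-D3(BJ)/def2-TZVP: within that allowance; with nothing added the two barriers lie 2.7 kcal/mol apart; this step is one of the 167 steps counted.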